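Groups at the reacting atoms, read straight off the drawing: `CCO[CH2:7][C:2][N:1](C)C>>CCO/[CH:7]=[CH:2]/[N:1](C)C`. On the left, C2 is the carbene carbon. It has two neighbours, C7 and N1, and it carries no hydrogen. N1 is the nitrogen of a dimethylamino group, so that group sits directly on C2. C7 is the neighbouring carbon, a methylene carbon: it carries H7, one further unnamed hydrogen, and the oxygen of an ethoxy group. So the ethoxy group sits directly on the carbon that gives up the hydrogen, and the dimethylamino group sits directly on the carbon that takes it. Reading along the chain: ethyl group, oxygen, C7, C2, N1, then the two methyl groups on N1. Neither structure has a ring or a formal charge as drawn, and the two structures are isomers.

As drawn, from left to right, this step is a 1,2-shift of hydrogen in a singlet carbene.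

The hydrogen counts on the labelled carbons tell where the hydrogen goes. H7 starts on C7 and ends on C2. H7-C2 forms and H7-C7 breaks, one bond of each kind, and H7 is the one atom that changes its partner. The hydrogen count on C7 goes from two to one, and the count on C2 goes from none to one. C7-C2 rises to a double bond. In the product, C7 keeps its ethoxy group and its unnamed hydrogen, while C2 keeps its dimethylamino group and now holds the former H7. Each carbon of the double bond therefore bears one hydrogen and one group joined through a heteroatom. As drawn, the ethoxy group and the dimethylamino group stand on opposite sides of that double bond. The ethyl group and the two methyl groups stay as they are in both drawings.

How far have H7-C2 and H7-C7 come at the saddle point, and where does that put this step among its like?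

How far a bond has come means the share that it has made of its change in Wiberg bond order between the path's two ends; energies are electronic, at B3LYP-D3(BJ)/def2-SVP, in the gas phase, counted from the minimum at the reactant end of the path. The barrier comes to 25.3 kcal/mol, the reaction energy to -34.3 kcal/mol. At the saddle point H7-C2 measures 1.31 Å (bond order 0.48) and H7-C7 measures 1.39 Å (bond order 0.42). On the mean the two forming and breaking bonds have come 52% of their way at the saddle point; the 74 steps of its class computed alike show a median of 48%, eight of ten between 38% and 52%: this step lies at the upper edge of that span, within a point of its end. Up to a reaction energy of -53.6 kcal/mol, their median, these steps make up the more downhill half, with saddle points at a median of 44%; the other half at 51%: in this class the bonds have come less far at the saddle points of the more downhill steps; this step is of the less downhill half. Its class beside two others computed alike, in the order of their median reaction energies; each gives that median and the median of how far the bonds have come at the saddle points: this step's class, 74 steps: -53.6 kcal/mol, 48%; a 1,3-dipolar cycloaddition of an azimine to an alkene, 183 steps: -29.1 kcal/mol, 39%; an electrocyclic ring opening of a cyclobutenone to a vinylketene, 697 steps: -1.1 kcal/mol, 59%. Within 10 points of the median of this step's class: there lie eight of ten or more of its steps, and so much a next step of the class has to allow for; less far the more downhill that next step is.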